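What happens between these two molecules, and how far does the barrier of this step depend on the way it is computed?

Start with the drawing, `N#CC[N:4]=[N+:6]=[N-:7].CC(=O)[C:2]#[CH:8]>>CC(=O)[c:2]1[n:4](CC#N)[n:6][n:7][cH:8]1`, and with the groups that sit on or next to the labelled atoms. The step drawn here, read from left to right, is a 1,3-dipolar cycloaddition of an azide to an alkyne.

The azide is `N#CC[N:4]=[N+:6]=[N-:7]`, a chain of three nitrogens: N4, N6 and N7. N4 is the end that carries the substituent, a methylene group, and that methylene carbon in turn carries a cyano group. N6 is the middle nitrogen, with a formal positive charge. N7 is the outer end, with a formal negative charge and no substituent.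

The alkyne is `[CH:8]#[C:2]C(C)=O`, and its triple bond joins C2 and C8. C2 carries an acetyl group, a carbonyl carbon with a methyl group on it. C8 carries one hydrogen.

Each partner therefore has two different ends, and two pairings of those ends can be drawn. The reaction as drawn takes one of them: N4, with its substituent, meets C2, with its acetyl group, and N7 meets C8, with its hydrogen. The new bonds are N4-C2 and N7-C8, two bonds between nitrogen and carbon, and both form in the same step. C2-C8, a triple bond in the alkyne, stands as a ring bond in the product. No atom leaves.

What is new in the product, `CC(=O)[c:2]1[cH:8][n:7][n:6][n:4]1CC#N`, is the five-membered ring of C2, N4, N6, N7 and C8. N4 now bears the methylene group as a ring member, C2 holds its acetyl group on the ring, and the formal charges of the azide are gone.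

Both barriers are electronic energies in the gas phase, counted from the separated molecules, on geometries from B3LYP-D3(BJ)/def2-SVP. -5.9 kcal/mol: by so much this step's barrier moves from B3LYP/def2-SVP, 13.6 kcal/mol, to B3LYP-D3(BJ)/def2-SVP, 7.7 kcal/mol. Among the 125 steps of its class computed alike the median move is -6.6 kcal/mol; between -8.0 kcal/mol and -5.2 kcal/mol lie eight of ten: this step lies inside that span. For a next step of this class computed alike: add the class's median to the barrier at B3LYP/def2-SVP and allow for 1.4 kcal/mol: so near the sum came to the barrier at B3LYP-D3(BJ)/def2-SVP in eight of ten or more of these steps. This step's own sum, 7.0 kcal/mol, misses its barrier at B3LYP-D3(BJ)/def2-SVP by 0.7 kcal/mol: within the allowance.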